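What happens when these two molecules meet, and what barrier does the step have?

Take the groups at the reacting atoms in the reaction as drawn: `CCC(=O)[N-:8][N+:3](C)=[CH2:5].CO[C:9]#[CH:4]>>CCC(=O)[N:8]1[N:3](C)[CH2:5][C:9](OC)=[CH:4]1`. The step drawn here, read from left to right, is a 1,3-dipolar cycloaddition of an azomethine imine to an alkyne. In the azomethine imine, N8 bears a formal negative charge and a propanoyl group, bonded through its carbonyl carbon. N8 is bonded to N3, which bears a formal positive charge and a methyl group. N3 is double-bonded to C5, a methylene end. The other molecule is a terminal alkyne: C9 carries a methoxy group through its oxygen, C4 carries one hydrogen, and a triple bond joins the two carbons. Two bonds form: C5-C9, between the methylene end and the methoxy-bearing carbon, and N8-C4, between the acylated nitrogen and the hydrogen-bearing carbon. C5-N3 drops to a single bond, and C9-C4 drops to a double bond. The product contains a five-membered ring of N8, N3, C5, C9 and C4, and neither nitrogen carries a formal charge there.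

Every barrier here is an electronic energy at B3LYP-D3(BJ)/def2-SVP; as its zero a barrier has the separated molecules; no structure was relaxed in a solvent model: each such model acts on the gas-phase geometries as they are. The barrier of this step is 11.9 kcal/mol in a conductor-like polarizable continuum model of acetonitrile, 10.8 kcal/mol in the SMD (solvation model based on density) continuum model of acetonitrile, a shift of -1.1 kcal/mol with the change of model. Among the steps counted for the class, 207 in all, a median shift of -0.7 kcal/mol is found, and a span of -1.3 kcal/mol to -0.3 kcal/mol for eight of ten; this step, itself counted, lies within that span. If a further step of this class is in question, the barrier in the SMD model of acetonitrile is estimated as the one in the conductor-like model of acetonitrile less 0.7 kcal/mol, plus or minus 0.6 kcal/mol, the span's greatest distance from the median; no error of a continuum model is in that margin, only the spread of the shift; at 0.6 kcal/mol the margin is over half of the median's 0.7 kcal/mol: the rule says which way the barrier shifts rather than how far. For the step at hand, 11.9 kcal/mol less 0.7 kcal/mol gives 11.2 kcal/mol, and the calculation in the SMD model of acetonitrile has 10.8 kcal/mol, and that leaves 0.4 kcal/mol, inside the margin; with nothing taken off the gap would be 1.1 kcal/mol.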